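In `[H]/N=[C:4]1/C[CH:9]=[C:7](C)[O:3]1>>[H]/N=[C:4]1/C[CH:9]1[C:7](C)=[O:3]`, C4-C9 has to be made and C4-O3 has to be broken: how far does the barrier of this step depend on the kind of calculation?

The steps of one class all share one pattern of changing bonds between the same elements; in this step a carbon-carbon bond forms, a carbon-oxygen bond breaks, a carbon-oxygen single bond becomes a double bond and a carbon-carbon double bond becomes a single bond; the members are steps that start from one molecule, taken from a public data set and computed anew. In the steps of one class the same bonds change and the same ones share an atom; the members have at most 10 non-hydrogen atoms.

Start from the drawing. The reactant is a single molecule, a five-membered ring of O3, C4, a methylene carbon, C9 and C7. C4 lies between O3 and the methylene carbon and carries an exocyclic double bond to a nitrogen that bears one hydrogen. C9 bears one hydrogen and is joined to the methylene carbon on one side and by a double bond to C7 on the other. C7 carries a methyl group and is bonded to the ring oxygen O3. C4 and C9 are not bonded in the reactant; they stand on either side of the methylene carbon. At the saddle point the reacting atoms C4, C9, C7 and O3 form a ring of four atoms. C7-O3 rises to a double bond and C7-C9 drops to a single bond. New in the product is a three-membered carbon ring of C4, C9 and the methylene carbon, with C4 bearing the imine nitrogen and C9 an acetyl group made of C7, O3 and the methyl group.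

Both barriers are electronic energies in the gas phase, counted from the minimum at the reactant end of the path, on geometries from B3LYP-D3(BJ)/def2-SVP. 55.8 kcal/mol at B3LYP/def2-SVP, 55.4 kcal/mol at B3LYP-D3(BJ)/def2-SVP: this step's barrier moves by -0.4 kcal/mol between the two. Among the 82 steps of its class computed alike the median move is -0.6 kcal/mol; between -1.8 kcal/mol and -0.1 kcal/mol lie eight of ten: this step lies inside that span. Here the allowance outweighs the class's median move, -0.6 kcal/mol; the barrier at B3LYP-D3(BJ)/def2-SVP of a next step computed alike is estimated by its barrier at B3LYP/def2-SVP with the class's median added, give or take 1.2 kcal/mol: it held in eight of ten or more of these steps. If nothing is added, this step's barrier at B3LYP/def2-SVP is 0.4 kcal/mol off the one at B3LYP-D3(BJ)/def2-SVP; with the median added the sum reads 55.2 kcal/mol and misses by 0.2 kcal/mol: within the allowance. This step is one of the 82 steps counted.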